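Which bonds have to be made and broken, and between which named atoms, in `C[S@@:5]([CH2:4][CH3:2])=[N:7]C(=O)c1ccc(C(F)(F)F)cc1>>[CH2:2]=[CH2:4].C[S:5][NH:7]C(=O)c1ccc(C(F)(F)F)cc1`? The step drawn here, read from left to right, is a syn elimination of a sulfilimine over five centres, the nitrogen taking the beta hydrogen, giving an alkene and a sulfenamide. You have one bond to make: H2-N7 forms. You have two bonds to break: H2-C2 and C4-S5. Now, what is the molecule on the left? It is a neutral sulfilimine built around S5. That sulfur carries a methyl group and an ethyl group, and the drawing gives it a defined configuration. Within the ethyl group, C4 is the methylene carbon attached to S5, and C2 is the terminal methyl carbon, with H2 as one of its three hydrogens. What sits on N7? As drawn, N7 has a double bond to S5 and a single bond to a carbonyl carbon. That carbonyl carbon belongs to a benzoyl group, whose benzene ring has a trifluoromethyl group para to the carbonyl. And what do you find on the right? There are two separate molecules. The first is ethene: C4 is lost from S5, H2 passes from C2 to N7, and C2-C4 rises to a double bond, with C2 and C4 as the two methylene carbons. The second is the sulfenamide. Its sulfur, S5, has two single bonds, one to the methyl carbon and one to N7. Its nitrogen, N7, has H2 in place of the double bond to sulfur, alongside the benzoyl group. The comparison is of electronic energies in the gas phase; a reaction energy is the difference between the separate, relaxed molecules of the two sides; the geometries come from B3LYP-D3(BJ)/def2-SVP and stay the same at both levels. At B3LYP/def2-SVP this step's reaction energy is -1.7 kcal/mol; at B3LYP-D3(BJ)/def2-SVP it is 4.4 kcal/mol: the reaction energy shifts by +6.1 kcal/mol; so the reaction energy changes sign with the level. Among the 39 steps counted for this class, the same change of level shifts the reaction energy by +6.6 kcal/mol in the median, by +5.8 kcal/mol to +9.8 kcal/mol in eight of ten; this step is among those counted and lies inside that span. With a further step of this class in hand, the reaction energy at B3LYP-D3(BJ)/def2-SVP is estimated as the one at B3LYP/def2-SVP plus 6.6 kcal/mol, give or take 3.2 kcal/mol (how far the span above reaches from its median); the margin is on the shift between the two levels alone, not on how accurate either level is. Worked on this step, -1.7 kcal/mol plus 6.6 kcal/mol makes 4.9 kcal/mol; the value computed at B3LYP-D3(BJ)/def2-SVP is 4.4 kcal/mol, 0.5 kcal/mol away, inside the margin.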